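Which bonds have to be made and broken in `[H]/[N:5]=[CH:2]/C.C[C:3](O)([OH:7])[CH2:8]N>>C[C:3](O)=[O:7].C[CH:2]([NH2:5])[CH2:8]N`? Two are made, C2-C8 and N5-H7, and two are broken, C8-C3 and H7-O7. Its class: steps of two public data sets, computed anew, in which bonds between the same elements form, break and change their order in the same pattern.

What are the two molecules that meet here? One, `[H]/[N:5]=[CH:2]/C`, is an imine. Its C2 carries a methyl group and a hydrogen and is doubly bonded to N5, and N5 carries one hydrogen. The other, `C[C:3](O)([OH:7])[CH2:8]N`, is a geminal diol. Its C3 carries a methyl group, a hydroxyl group, a second hydroxyl group made up of O7 and H7, and the methylene carbon C8. C8 bears an amino group. All of these species are neutral as drawn.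

What happens at each reacting atom? C8-C3 breaks, and C8, with its amino group, is bound to C2 through the new bond C2-C8. H7-O7 breaks, and the former H7 is bound to N5 through the new bond N5-H7. C3-O7 rises to a double bond, and C2-N5 drops to a single bond.

What do the reacting atoms bear in the products? In `C[C:3](=[O:7])O`, which is acetic acid, C3 now bears the methyl group, the remaining hydroxyl group and a doubly bonded O7. In `C[CH:2]([NH2:5])[CH2:8]N`, a diamine, C2 now bears a methyl group, a hydrogen, the amino nitrogen N5 and the methylene carbon C8, and N5 bears two hydrogens.

Which atoms take part at the saddle point? There the reacting atoms form a ring of six atoms: C2, C8, C3, O7, H7 and N5.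

On geometries from B3LYP-D3(BJ)/def2-SVP throughout: electronic energies in the gas phase, with barriers from the separated molecules. From B3LYP/def2-SVP to B3LYP-D3(BJ)/def2-SVP this step's barrier goes from 61.2 kcal/mol to 53.9 kcal/mol: by -7.3 kcal/mol. In its class, 130 steps computed alike, the same change comes to -6.7 kcal/mol in the median and to between -8.1 kcal/mol and -5.5 kcal/mol in eight of ten: this step lies inside that span. In eight of ten or more of these steps the class's median, added to the barrier at B3LYP/def2-SVP, gave the barrier at B3LYP-D3(BJ)/def2-SVP to within 1.4 kcal/mol: on a next step of the class computed alike allow for that much. For this step the sum is 54.5 kcal/mol and the barrier at B3LYP-D3(BJ)/def2-SVP 53.9 kcal/mol: 0.6 kcal/mol apart, within the allowance; without the median added the miss is 7.3 kcal/mol; this step is one of the 130 steps counted.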